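What sits at the reacting atoms? The step as drawn is `O=[N+]([O-])c1ccc(-c2cc[c:1]([N:3]=[N+:6]=[N-:8])[n:9]c2)cc1>>O=[N+]([O-])c1ccc(-c2cc[c:1]3[n:3][n:6][n:8][n:9]3c2)cc1`. The azide group stands on C1 through N3, and the ring nitrogen N9 is the direct neighbour of C1 in a pyridine ring. A nitrophenyl group stands on the ring carbon across from C1. The step drawn here, read from left to right, is an azide-tetrazole ring closure. What must change in the drawing? N9-N8 forms. The drawn product has a five-membered ring of four nitrogens and one carbon, fused to the six-membered ring.

How high should the climb be? The forecaster reasoned that the azide would first have to turn N8 toward N9. It reasoned that the azide would then have to bend while the new bond was still long. The forecaster reasoned that the nitrophenyl group would pull density from N9 and nudge the barrier up. Which end of the step should lie lower? The forecaster reasoned that the gain of a second ring would outweigh the loss of the delocalized azide unit. It expected the electron-poor pyridine ring to trim that gain.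

Before any height can be trusted, what exactly is being counted? What follows is electronic energy at ωB97M-V/def2-TZVP on geometries from B3LYP-D3(BJ)/def2-SVP in the gas phase wherever nothing else is named, with each barrier counted from the reactant at its lowest located minimum. So how high is the saddle point? The calculation gives a barrier in electronic energy above the reactant at its lowest located minimum at ωB97M-V/def2-TZVP//B3LYP-D3(BJ)/def2-SVP in the gas phase that comes to 20.5 kcal/mol. On the height of the saddle point, the blind forecast of 23.0 kcal/mol for the barrier in electronic energy above the reactant at its lowest located minimum at ωB97M-V/def2-TZVP//B3LYP-D3(BJ)/def2-SVP in the gas phase was 2.5 kcal/mol too high.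

Does that height stay put when the method changes and the geometries do not? The barrier in electronic energy above the reactant at its lowest located minimum in the gas phase, always with the saddle point and the minima on both sides as optimised at B3LYP-D3(BJ)/def2-SVP, comes to 21.1 kcal/mol at B3LYP-D3(BJ)/def2-SVP, 24.0 kcal/mol at M06-2X/def2-TZVP, 21.4 kcal/mol at ωB97X-D/6-311+G(d,p), 22.3 kcal/mol at ωB97X-D/def2-TZVP and 20.5 kcal/mol at ωB97M-V/def2-TZVP. Each change can be questioned on its own. In electronic energy in the gas phase, the change from B3LYP-D3(BJ)/def2-SVP to M06-2X/def2-TZVP//B3LYP-D3(BJ)/def2-SVP raises the barrier, counted from the reactant at its lowest located minimum, by 2.9 kcal/mol. Likewise, in electronic energy in the gas phase, the change from B3LYP-D3(BJ)/def2-SVP to ωB97X-D/def2-TZVP//B3LYP-D3(BJ)/def2-SVP raises the barrier, counted from the reactant at its lowest located minimum, by 1.2 kcal/mol. Alongside these, in electronic energy in the gas phase, the change from B3LYP-D3(BJ)/def2-SVP to ωB97X-D/6-311+G(d,p)//B3LYP-D3(BJ)/def2-SVP moves the barrier, counted from the reactant at its lowest located minimum, by 0.3 kcal/mol, which counts as about the same.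

And what does a surrounding medium do to the barrier? Going from the gas phase to a conductor-like polarizable continuum model of acetonitrile at B3LYP-D3(BJ)/def2-SVP, in electronic energy, lowers the barrier, counted from the reactant at its lowest located minimum, by 1.6 kcal/mol, while going from the gas phase to the SMD (solvation model based on density) continuum model of acetonitrile at B3LYP-D3(BJ)/def2-SVP, in electronic energy, lowers the barrier, counted from the reactant at its lowest located minimum, by 2.5 kcal/mol. With the second solvent, going from the gas phase to a conductor-like polarizable continuum model of toluene at B3LYP-D3(BJ)/def2-SVP, in electronic energy, moves the barrier, counted from the reactant at its lowest located minimum, by 0.8 kcal/mol, which counts as about the same, and going from the gas phase to the SMD (solvation model based on density) continuum model of toluene at B3LYP-D3(BJ)/def2-SVP, in electronic energy, lowers the barrier, counted from the reactant at its lowest located minimum, by 1.5 kcal/mol.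

Where does the step lead? The path shows a reaction energy in electronic energy between the minima at the two ends of the path at B3LYP-D3(BJ)/def2-SVP in the gas phase that comes to 2.7 kcal/mol. The step carries a reaction energy in electronic energy between the minima at the two ends of the path at ωB97M-V/def2-TZVP//B3LYP-D3(BJ)/def2-SVP in the gas phase that comes to -3.3 kcal/mol. It also has a reaction energy in electronic energy between the separate, relaxed molecules of the two sides at ωB97M-V/def2-TZVP//B3LYP-D3(BJ)/def2-SVP in the gas phase that comes to -3.3 kcal/mol. The blind forecast of -5.0 kcal/mol for the reaction energy in electronic energy between the separate, relaxed molecules of the two sides at ωB97M-V/def2-TZVP//B3LYP-D3(BJ)/def2-SVP in the gas phase was 1.7 kcal/mol too low, which counts as a hit.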